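Shown `C[NH:8][CH3:3].[H]/[N:4]=[CH:7]/CN>>C[N:8]=[CH2:3].NC[CH2:7][NH2:4]`, the forecaster thought first of an amine and an imine trading two hydrogens. Partner A is `C[NH:8][CH3:3]`, which bears C3, H8, N8 and H3, and partner B is `[H]/[N:4]=[CH:7]/CN`, which bears N4 and C7. Read off the drawing, C7-H8 and N4-H3 form while N8-H8 and C3-H3 break. H8 goes from N8 to C7, and H3 goes from C3 to N4. C3-N8 rises to a double bond, and C7-N4 drops to a single bond.

The forecaster pictured a ring of six atoms with both hydrogens in flight at once. The lone pair on N8 should push electron density into the breaking C3-H3 bond, and the receiving N4 should pull. The forecaster reasoned that the two transfers should help each other. The forecaster judged that the step would still demand heavy reorganization of bonding with nothing polar to catalyse it. It expected the barrier to be the price of that reorganization, above what an ordinary proton transfer would cost.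

The forecaster reasoned that one imine would be made as another was consumed, with the step close to balanced. Such a balanced transfer should pass through a transition state midway between the two ends, with both hydrogens about equally shared. For H3, the forecaster expected a spot closer to the receiving N4 than to the departing C3 in absolute terms, since nitrogen-hydrogen bonds should be shorter. It expected the C3-H3 distance a little above its stretched midpoint and the forming N4-H3 distance a bit shorter.

Now to the calculated energies and structures. Barriers are counted from the separated molecules; unless something else is named they are given in electronic energy, in the gas phase, at ωB97M-V/def2-TZVP//B3LYP-D3(BJ)/def2-SVP. Across the whole exchange stands a reaction energy in electronic energy between the separate, relaxed molecules of the two sides at ωB97M-V/def2-TZVP//B3LYP-D3(BJ)/def2-SVP in the gas phase that comes to 1.3 kcal/mol. For the climb between the two sides, keeping the structures of the saddle point and of the minima on both sides as B3LYP-D3(BJ)/def2-SVP gave them, the barrier in electronic energy above the separated molecules in the gas phase is 38.8 kcal/mol at B3LYP-D3(BJ)/def2-SVP, 48.1 kcal/mol at M06-2X/def2-TZVP and 49.8 kcal/mol at ωB97M-V/def2-TZVP. The blind forecast of 33.0 kcal/mol for the barrier in electronic energy above the separated molecules at ωB97M-V/def2-TZVP//B3LYP-D3(BJ)/def2-SVP in the gas phase was 16.8 kcal/mol too low.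

Where does that energy go? Bending the two molecules into their saddle-point shapes has a price: the electronic distortion energy of partner A at B3LYP-D3(BJ)/def2-SVP in the gas phase, 49.9 kcal/mol, is larger than that of partner B, 15.9 kcal/mol. Set against that cost is an electronic interaction energy of -26.9 kcal/mol between the two distorted partners at the transition state at B3LYP-D3(BJ)/def2-SVP in the gas phase. For the frontier orbitals of the two partners, the gap from the HOMO of partner A to the LUMO of partner B at B3LYP-D3(BJ)/def2-SVP, 5.7 eV, is smaller than the gap from the HOMO of partner B to the LUMO of partner A at B3LYP-D3(BJ)/def2-SVP, 8.1 eV.

Next come the hydrogens themselves. At the receiving nitrogen the optimised structure has an N4-H3 distance of 1.18 Å at the transition state, against an N4-H3 distance of 1.02 Å at the product end of the path. The blind forecast of 1.32 Å for N4-H3 at the transition state was 0.14 Å too long. On the bond that H3 leaves, the calculation has a C3-H3 distance of 1.51 Å, against a C3-H3 distance of 1.11 Å at the reactant end of the path. The blind forecast of 1.38 Å for C3-H3 at the transition state was 0.13 Å too short. For the other hydrogen, H8, the saddle point has an N8-H8 distance of 1.17 Å and a C7-H8 distance of 1.51 Å.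

Lengths are one measure of progress, and bond orders are another. By bond order is meant the Wiberg bond order in the IAO basis, by charge the IAO charge, at B3LYP-D3(BJ)/def2-SVP. The hydrogen H3 carries a charge of 0.10 e on H3 at the reactant end of the path, beside a charge of 0.19 e on H3 at the transition state. The hydrogen H8 carries a charge of 0.22 e on H8 at the reactant end of the path, beside a charge of 0.18 e on H8 at the transition state.

Around H3, N4-H3 has made 65% of its change in bond order, and C3-H3 has made 65% of its change in bond order. Around H8, N8-H8 has made 34% of its change in bond order, and C7-H8 has made 32% of its change in bond order. The hydrogens are less equally shared than the forecaster expected, with H3 past halfway and H8 short of it. In the heavy-atom frame, the saddle point shows C3-N8 with a bond order of 1.32 and C7-N4 with a bond order of 1.33. The four forming and breaking bonds have made 49% of their change in bond order on average. The blind forecast that the transition state would be central holds: the saddle point is central.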